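`CC(C)(C)/[CH:3]=[CH:6]\[CH2:9][O:2][C:7](C(F)(F)F)=[NH:5]`

The ring in which the bonds change has six atoms, C3, C6, C9, O2, C7 and N5, and the reaction as drawn is `CC(C)(C)/[CH:3]=[CH:6]\[CH2:9][O:2][C:7](C(F)(F)F)=[NH:5]>>CC(C)(C)[C@@H:3]([CH:6]=[CH2:9])[NH:5][C:7](C(F)(F)F)=[O:2]`. The reactant is an open-chain imidate. Its allyl part runs from C9, a methylene carbon bonded to O2, through C6 to C3, with a (Z) double bond between C6 and C3. C3 carries one hydrogen and a tert-butyl group, and that group stands directly on a reacting atom. O2 links C9 to C7. C7 bears a trifluoromethyl group and a double bond to N5, and N5 carries one hydrogen. Across the ring, N5-C3 forms and O2-C9 breaks. C6-C3 drops to a single bond, and C9-C6 rises to a double bond. On the other side of the ring, N5-C7 drops to a single bond, and C7-O2 rises to a double bond. The product is an amide, in which C3 is a new stereocentre bearing nitrogen, C9 is the methylene end of a terminal double bond, and C7 is a carbonyl carbon.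

For this reaction's class there is a card (the numbers of one class's reactions, counted together), made from 33 reactions that we computed ourselves; as drawn, each is a [3,3]-sigmatropic rearrangement of an allylic imidate to an amide (the Overman type); without exception they start from an allyl trifluoroacetimidate with a group on the middle carbon, or an (E) or (Z) group on the far end carbon of the allyl part, or an allyl trichloroacetimidate with an (E) group on the far end carbon of the allyl part; for each the path counted is the one that passes through a chair-shaped saddle point. A barrier counts from the minimum at the reactant end of the path; all energies are electronic, at ωB97M-V/def2-TZVP//B3LYP-D3(BJ)/def2-SVP in the gas phase. The card's barriers have a median of 34.1 kcal/mol; eight of ten lie between 27.9 kcal/mol and 38.6 kcal/mol. The card's test on itself: each member is left out in turn and given the median of the others; the mean absolute error is 3.8 kcal/mol, and 33% of the estimates lie within two kcal/mol. Estimated from the other members alone, this reaction's barrier is 33.8 kcal/mol. This reaction's barrier from the calculation itself is 38.2 kcal/mol. That lies inside the span of the card's middle eight tenths. By 4.4 kcal/mol the estimate is too low: a miss larger than the card's mean error, 3.8 kcal/mol. At the saddle point, in eight of ten of the card's reactions N5-C3 measures between 2.18 Å and 2.26 Å; the card's estimate is 2.22 Å, the calculated length 2.27 Å; in eight of ten of the card's reactions O2-C9 measures between 1.96 Å and 2.05 Å; the card's estimate is 2.01 Å, the calculated length 2.01 Å.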